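I read the drawing: `COc1cccc(/[CH:1]=[N+:2](/C)[O-:6])c1.[CH2:5]=[S:3]>>COc1cccc([C@H:1]2[N:2](C)[O:6][CH2:5][S:3]2)c1`. Partner A is `COc1cccc(/[CH:1]=[N+:2](/C)[O-:6])c1`, which bears C1, N2 and O6, and partner B is `[CH2:5]=[S:3]`, which bears S3 and C5.

I take the groups atom by atom. C1 carries one hydrogen and a phenyl ring with a methoxy group meta to the point of attachment. C1 is double-bonded to N2. N2 carries a methyl group and is drawn positive. O6 sits on N2 and is drawn negative. On the other molecule, C5 is a bare methylene end, double-bonded to S3.

The step drawn here, read from left to right, is a 1,3-dipolar cycloaddition of a nitrone to a thiocarbonyl group.

Now I fix the bond changes. Two bonds must form: C1-S3 and O6-C5. C1-N2 drops to a single bond. S3-C5 drops to a single bond. The product ring has five atoms: C1, N2, O6, C5 and S3.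

That leaves open questions. What are the distances at the saddle point? Which partner gives up electrons? How high is the climb?

I go to the geometry. The saddle point has lengths of 2.60 Å for C1-S3 and 1.93 Å for O6-C5 at the transition state. I set these beside the closed ring, with C1-S3 at 1.90 Å at the product end of the path and O6-C5 at 1.43 Å.

Next I turn to the bonding. Charges are IAO charges and bond orders are Wiberg bond orders in the IAO basis, at B3LYP-D3(BJ)/def2-SVP. How far has each new bond come? C1-S3 stands at 26% of its change in bond order at the transition state, and O6-C5 stands at 42% of its change in bond order. The pair shows a synchronicity of 0.77 at the transition state.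

And the bonds of the starting frame? I read a C1-N2 bond order of 1.40 at the transition state, an S3-C5 bond order of 1.50 and an N2-O6 bond order of 1.16.

Where does this point lie between the two ends? The saddle point is early.

Now the electrons. Partner A has given up 0.16 e of charge at the transition state, and partner B has taken up 0.16 e of charge at the transition state.

I am ready for the energies. Unless the sentence names something else, read every energy as electronic energy at ωB97M-V/def2-TZVP on geometries from B3LYP-D3(BJ)/def2-SVP in the gas phase and every barrier as measured from the complex of the two partners. How high is the climb? The calculation gives a 3.9 kcal/mol barrier in electronic energy above the complex of the two partners at ωB97M-V/def2-TZVP//B3LYP-D3(BJ)/def2-SVP in the gas phase.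

Where does the step end? The computed path closes with a reaction energy that comes to -23.1 kcal/mol in electronic energy between the minima at the two ends of the path at ωB97M-V/def2-TZVP//B3LYP-D3(BJ)/def2-SVP in the gas phase.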